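What is the barrier of the step `CC(=O)[c:2]1nc[cH:4][n:1][n:5]1.CCOC(=O)C[C:6]#[CH:3]>>CCOC(=O)C[c:6]1[c:2](C(C)=O)nc[cH:4][cH:3]1.[N:1]#[N:5]` in two kinds of calculation, where does this step stand among its class, and what allowance belongs to a next step of that class?

C2-C6 and C4-C3 have to form, and C2-N5 and N1-C4 have to break. The step drawn here, read from left to right, is a Diels-Alder reaction of a triazine or pyridazine with an alkyne in which dinitrogen leaves in the same kinetic step. From the saddle point the path followed at this level leads down to the aromatic ring and dinitrogen and passes the bicyclic adduct's geometry without stopping at a minimum.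

The triazine `CC(=O)[c:2]1nc[cH:4][n:1][n:5]1` is a six-membered ring of three nitrogen atoms and three carbon atoms. N1 and N5 are neighbours in it, bonded to each other. C2 stands next to N5, bears an acetyl group, and has the unlabelled ring nitrogen as its other ring neighbour. C4 stands next to N1, bears a hydrogen, and has the unlabelled ring carbon as its other ring neighbour. C2 and C4 therefore lie opposite each other across the ring. The alkyne `[CH:3]#[C:6]CC(=O)OCC` has a triple bond joining C6 to C3. C3 is the terminal carbon and bears a hydrogen, while C6 bears a methylene group linked to the carbonyl carbon of an ethyl ester. The product `CCOC(=O)C[c:6]1[cH:3][cH:4]cn[c:2]1C(C)=O` has a new six-membered ring with one nitrogen atom, in which C2 bears the acetyl group and stands beside that nitrogen, C6 bears the methylene group with its ester, and C3 and C4 bear a hydrogen each. N1 and N5 leave as `N#N`, with a triple bond between them.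

Electronic energies in the gas phase, barriers from the separated molecules; both levels on geometries from B3LYP-D3(BJ)/def2-SVP. Between M06-2X/def2-TZVP and ωB97M-V/def2-TZVP this step's barrier moves by -0.3 kcal/mol: from 19.6 kcal/mol to 19.3 kcal/mol. The median move among 296 steps of its class computed alike is -0.5 kcal/mol; eight of ten are found in the span from -1.0 kcal/mol to -0.1 kcal/mol: this step lies inside that span. At -0.5 kcal/mol the class's median move adds little, so the allowance matters most; for a next step computed alike, put the ωB97M-V/def2-TZVP barrier at the M06-2X/def2-TZVP barrier plus the class's median, allowance 0.5 kcal/mol: among the steps counted the allowance covered eight of ten or more. Left as it stands, this step's 19.6 kcal/mol at M06-2X/def2-TZVP lies 0.3 kcal/mol from its barrier at ωB97M-V/def2-TZVP; the sum comes to 19.1 kcal/mol with the median, 0.2 kcal/mol away: within the allowance. This step is itself among the 296 steps counted.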